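How does `N#CCCC(=O)N=[N+]=[N-]` become `N#CCCN=C=O` and `N#N`, and what happens along the way?

Good question, and the drawings alone take us some distance, so let us read them slowly. Start at the reactant end of the path, with the molecule as drawn: `N#CC[CH2:9][C:8](=O)[N:5]=[N+:4]=[N-:3]`. A short carbon chain carries the cyano group at its far end. Its second methylene carbon, C9, is bonded to the carbonyl carbon C8. C8 also holds the oxygen and the azide group, a row of three nitrogens in which N5 is bonded to C8, N4 stands in the middle with a positive formal charge, and N3 stands at the end with a negative one.

Now look at the other side of the arrow: `N#CC[CH2:9][N:5]=[C:8]=O` and `[N:4]#[N:3]`. The chain is still there, but C9 is now bonded to N5, and C8 stands between N5 and the oxygen. N4 and N3 have become a separate molecule. Lay the two drawings over each other and the list of changes writes itself. One bond forms, C9-N5. Two bonds break, C9-C8 and N5-N4. C8-N5 rises to a double bond, and N4-N3 rises to a triple bond. Here is the whole step in one line: `N#CC[CH2:9][C:8](=O)[N:5]=[N+:4]=[N-:3]>>N#CC[CH2:9][N:5]=[C:8]=O.[N:4]#[N:3]`.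

The step drawn here, read from left to right, is a Curtius rearrangement.

That list leaves open what the drawings cannot tell us. Where on the path does the transition state lie? How high is it? Do the changing bonds move together or one after the other? For those we need the calculation, and two conventions to go with it. By bond order is meant the Wiberg bond order in the IAO basis, by charge the IAO charge. Barriers are counted from the minimum at the reactant end of the path; unless something else is named they are given in electronic energy, in the gas phase, at B3LYP-D3(BJ)/def2-SVP.

Let us walk out along the path and keep our eyes on three bonds: the new contact C9-N5, the old bond C9-C8, and N5-N4 inside the azide group. In the calculation, 24% into the stretch of the path in which the bonds change, the electronic energy at B3LYP-D3(BJ)/def2-SVP in the gas phase stands at 36.8 kcal/mol above the minimum at the reactant end of the path; C9-N5 is 2.19 Å long (bond order 0.14), C9-C8 is 1.59 Å long (0.80), N5-N4 is 1.79 Å long (0.52).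

Next comes the top of the climb. The transition state lies at 27% of the stretch of the path in which the bonds change, and judged by how far the bond changes have come, the transition state is early. Its height is the number to hold on to. The climb comes out as a barrier of 37.0 kcal/mol in electronic energy above the minimum at the reactant end of the path at B3LYP-D3(BJ)/def2-SVP in the gas phase, set beside a barrier of 28.3 kcal/mol in electronic energy above the minimum at the reactant end of the path at ωB97M-V/def2-TZVP//B3LYP-D3(BJ)/def2-SVP in the gas phase.

That leaves the matter of sequence, which is worth asking bond by bond. Take the bond inside the azide group as the yardstick. Along the path the bonds change in one stage. As for the sequence, along the path C9-N5 lags behind N5-N4, and along the path N5-N4 changes before C9-C8.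

Past the top, follow C9 once more: it is bonded to C8 on one side of the arrow and to N5 on the other. How far has it gone over from one partner to the other at a point beyond the top? In the computed path, 77% into the stretch of the path in which the bonds change, the electronic energy at B3LYP-D3(BJ)/def2-SVP in the gas phase stands at 4.3 kcal/mol below the minimum at the reactant end of the path; C9-N5 is 1.69 Å long (bond order 0.77), C9-C8 is 1.97 Å long (0.15), N5-N4 is 2.50 Å long (0.01). The point at 77% of that stretch is not the path's end: its energy stands 40.7 kcal/mol above the minimum at the product end of the path. The step has a reaction energy of -45.0 kcal/mol in electronic energy between the minima at the two ends of the path at B3LYP-D3(BJ)/def2-SVP in the gas phase. This step's reaction energy is better taken from ωB97M-V/def2-TZVP, which on the same geometries gives -52.7 kcal/mol.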